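Notes on this step, groups on the reacting atoms first, straight from the drawing: `CC/[N:4]=[N+:8](\C)[N-:9]C(C)=O.C[CH:1]=[CH2:3]>>CC[N:4]1[N:8](C)[N:9](C(C)=O)[CH2:3][C@@H:1]1C`. On the left, N4 carries an ethyl group, attached through its methylene carbon. N8, the middle atom of the chain of three nitrogens, carries a methyl group and the formal plus charge. N9 carries the formal minus charge and an acetyl group, with the carbonyl carbon bonded directly to it and the carbonyl oxygen on that carbon. The other partner is propene: C1 is the alkene carbon with the methyl group and one hydrogen, C3 is the methylene end with two hydrogens and no substituent. As drawn, from left to right, this step is a 1,3-dipolar cycloaddition of an azimine to an alkene.

The reacting atoms of the azimine are N4 and N8 and N9, with the new bonds going to the two outer nitrogens; the reacting atoms of propene are C1 and C3. Two bonds form in this step: N4-C1 and N9-C3. Read against the groups, this joins the ethyl-bearing nitrogen to the methyl-bearing alkene carbon, and the acetyl-bearing nitrogen to the methylene end. N4 goes from two bonded neighbours to three, and N9 likewise. N4-N8 drops to a single bond: it is drawn double on the left and single on the right. C1-C3 drops to a single bond as well. Neither of these two bonds is lost, since N4 stays bonded to N8 and C1 stays bonded to C3. The formal charges on N8 and N9 are gone on the right, where every atom is drawn neutral.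

The product has a five-membered ring. Walking round it gives N4, N8, N9, C3, C1 and back to N4. Three ring atoms are nitrogens in a row, and two are carbons. The groups stay where they were: ethyl on N4, methyl on N8, acetyl on N9, methyl on C1. C3 is a ring methylene now. C1 keeps one hydrogen and is drawn with a defined configuration, its four neighbours being N4, C3, the methyl carbon and that hydrogen. The saddle point of this step has the endo shape.

At B3LYP-D3(BJ)/def2-SVP in the gas phase: electronic energies, counted from the complex of the two partners; a bond's progress is the share made of its change in Wiberg bond order between the path's two ends. The barrier comes to 14.3 kcal/mol, the reaction energy to -29.5 kcal/mol. The saddle point has N4-C1 at 2.16 Å (bond order 0.38) and N9-C3 at 2.09 Å (bond order 0.38). The 202 steps of its class, computed alike, have a median of 39% for how far the two forming bonds have come at the saddle point, and eight of ten lie between 34% and 42%; here it is 39% on the mean: this step lies inside that span. Halved at the median of their reaction energies, -29.3 kcal/mol, these steps show a median of 37% at the saddle points of the more downhill half and of 39% in the other half: in this class the bonds have come less far at the saddle points of the more downhill steps; this step is of the more downhill half. Over 154 classes computed alike the classes' saddle points lie at a median of 26% in the most downhill third of the classes, by their median reaction energies (-108.0 kcal/mol to -35.0 kcal/mol), of 39% in the middle third and of 51% in the third at the uphill end (-10.0 kcal/mol to +38.3 kcal/mol); this step's class, at -29.3 kcal/mol, stands in the middle third; for related steps textbooks know this direction, the more downhill the earlier the saddle point, as the Hammond postulate. Within 5 points of the median of this step's class: there lie eight of ten or more of its steps, and so much a next step of the class has to allow for; less far the more downhill that next step is.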